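`CC(C)[C:1](C(C)C)=[CH:8][CH2:6][N:5]=[N+:9]=[N-:3]`

Which groups sit at the reacting atoms? C1 carries two isopropyl groups and a double bond to C8, and C8 carries one hydrogen. C6 is a methylene carbon joined to C8 and to N5 of the azide group. The reaction as drawn is `CC(C)[C:1](C(C)C)=[CH:8][CH2:6][N:5]=[N+:9]=[N-:3]>>CC(C)[C:1](C(C)C)([CH:8]=[CH2:6])[N:3]=[N+:9]=[N-:5]`.

The step drawn here, read from left to right, is a [3,3]-sigmatropic shift of an allylic azide (Winstein rearrangement).

How is the azide group built? Its three nitrogens form a chain: N5 is bonded to C6, N9 stands in the middle with a formal positive charge, and N3 is the free end with a formal negative charge.

Which bonds change between the labelled atoms? N5-C6 breaks and N3-C1 forms. C6-C8 rises to a double bond, and C8-C1 drops to a single bond.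

What is new in the product? C1 now bears the azide group through N3, beside its two isopropyl groups. C8 and C6 make up a vinyl group on C1, and N5 is the free end of the azide group, with the formal negative charge.

One level throughout, B3LYP-D3(BJ)/def2-SVP, gas phase, geometries and harmonic frequencies included; in this class one molecule passes through the saddle point; each barrier is taken from the reactant at its lowest located minimum.

At absolute zero the vibrations still hold energy, the zero-point energy; its change up to the saddle point corrects the electronic barrier.

This step has an electronic barrier of 23.3 kcal/mol; with zero-point energy it stands at 22.3 kcal/mol: a correction of -1.0 kcal/mol.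

The class is counted over 71 steps: their median correction is -1.4 kcal/mol, and four in five of them fall between -1.6 kcal/mol and -1.1 kcal/mol; the step told here lies over that range.

Taking 1.4 kcal/mol off the electronic barrier of each of these steps gave the one with zero-point energy to within 0.3 kcal/mol in at least four cases in five: the margin to keep.

Applied here the rule yields 21.9 kcal/mol, the calculation 22.3 kcal/mol; that leaves 0.4 kcal/mol, which is outside the margin.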